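`NC1C(=O)[O:6][C:2]([CH2:1]O)=[CH:9]1>>NC1C(=O)[O+:6]=[C-:2][CH:9]1[CH2:1]O` Of the ring carbon atoms of the lactone, which one, if any, is most negative at the transition state of the three places along the path? As drawn, the reactant `NC1C(=O)[O:6][C:2]([CH2:1]O)=[CH:9]1` is a five-membered unsaturated lactone with an amino group next to the carbonyl group and a hydroxymethyl group on the alkene carbon bonded to the ring oxygen. In the product `NC1C(=O)[O+:6]=[C-:2][CH:9]1[CH2:1]O` the hydroxymethyl group sits on the neighbouring ring carbon: C1-C9 forms and C1-C2 breaks.

Reactant end of the path, transition state, product end: in that order, the labelled atoms' IAO charges, at B3LYP-D3(BJ)/def2-SVP, in e: O6 -0.32, -0.31, -0.23; C2 0.18, -0.10, 0.00; C1 -0.04, 0.03, -0.01; C9 -0.23, -0.09, -0.16. C2 is the ring carbon between the ring oxygen O6 and the alkene carbon C9, and it is drawn with a formal minus sign in the product; in the calculation, at the transition state C2 is more negative than at the reactant end of the path, by 0.28 e, and than at the product end, by 0.10 e. C9 is the alkene carbon that bears a hydrogen atom and lies next to the amino-bearing carbon; in the computed step, the largest shift toward positive charge among the labelled atoms on the way to the transition state is C9's: 0.14 e.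

Once more in the order reactant end of the path, transition state, product end, the bonds that change have these Wiberg orders (IAO basis, at B3LYP-D3(BJ)/def2-SVP): C1-C9 0.01, 0.45, 0.97; C1-C2 1.00, 0.48, 0.02; C2-O6 0.99, 1.02, 1.41; C2-C9 1.81, 1.38, 1.05. Over the bonds that form or break (C1-C9 and C1-C2), and not over those that only change their order, the synchronicity at the transition state comes to 0.94; at 1 all of them would have gone through the same share of their change in bond order. The methylene carbon C1 of the hydroxymethyl group, C2 and C9 make up a three-membered ring at the transition state, with the C2-O6 bond outside that ring. The transition state has a single imaginary frequency of 511i cm-1; of the stretching of the two forming and breaking bonds in that mode C1-C2 makes up the largest share, 59%. The Wiberg orders of an atom's own changing bonds, summed at the reactant end of the path, then at the transition state, then at the product end: C2 (C1-C2, C2-O6 and C2-C9): 3.80, 2.88, 2.48, with a value at the transition state that is neither its lowest nor its highest by as much as 0.10; C9 (C1-C9 and C2-C9): 1.82, 1.83, 2.02, with a value at the transition state that is neither its lowest nor its highest by as much as 0.10. Lowest at the transition state, by 0.10 or more against both ends, in 95, neither lowest nor highest by that much in 5, highest in 0: that is how the sum of the orders of an atom's changing bonds stands in every 100 labelled atoms, in the steps computed for this set as this one was, that have two or more such bonds and are more negative at the transition state than at either end of the path; C2 is among the 5 in which it is neither. For the passage of the hydroxymethyl group from C2 to C9 the calculation gives a barrier of 73.0 kcal/mol in electronic energy above the minimum at the reactant end of the path at ωB97M-V/def2-TZVP//B3LYP-D3(BJ)/def2-SVP in the gas phase.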